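Which bonds have to be made and broken in `O=[C:1]=[C:8](c1ccco1)/[CH:3]=[CH:2]\[CH:4]=[CH2:7]>>O=[C:1]1[CH2:7][CH:4]=[CH:2][CH:3]=[C:8]1c1ccco1`, and what happens at C1, C7 and C8? The step drawn here, read from left to right, is a six-electron ring closure of a dienylketene to a cyclohexa-2,4-dienone. On the left you see an open chain: a ketene whose central carbon is C1, with a methylene carbon, C7, at the far end of the chain. On the right you see a six-membered ring ketone. What is new on the product side? C1-C7 forms, and it is the one new bond between atoms that stood apart on the left. And what is gone? No atom leaves and no bond breaks outright; the changes lie in the double bonds along the chain. C1-C8 drops to a single bond, and C8-C3 rises to a double bond. C3-C2 drops to a single bond, and C2-C4 rises to a double bond. C4-C7 drops to a single bond. What sits at the reacting atoms? C1 carries the ketene oxygen, which you find on the right as the carbonyl oxygen of the ring. Count the hydrogens on C7: you find two on each side of the arrow. C8 carries a furan ring, joined through the carbon beside the furan oxygen. In the chain as drawn, C8 and C4 stand cis across C3-C2. The geometries, the harmonic frequencies and the energies all come from one level, B3LYP-D3(BJ)/def2-SVP in the gas phase; a reaction energy here is the product side's energy less the reactant side's, taken between the reactant and the product, each at its lowest located minimum; throughout this class one molecule becomes another. This step's reaction energy: -33.0 kcal/mol in electronic energy, -31.0 kcal/mol with zero-point energy; the correction is +2.0 kcal/mol. Every vibration keeps some energy even at absolute zero, its zero-point energy; the number of molecules stays the same, so no free motion is traded for vibration: the correction comes from vibrations that have grown stiffer or softer. Over 14,077 computed steps of every class in which one molecule becomes another (up to 26 non-hydrogen atoms), the median of the corrections is 0.0 kcal/mol and four in five fall between -0.9 kcal/mol and +1.8 kcal/mol; without a class to go by, the estimate is the electronic reaction energy itself, give or take 1.8 kcal/mol. Among 127 counted steps of this class the median correction is +1.8 kcal/mol; +1.6 kcal/mol to +2.3 kcal/mol holds four in five; this step's own correction lies inside that range. On a further step of the class the estimate of the reaction energy with zero-point energy is its electronic reaction energy plus 1.8 kcal/mol, give or take 0.5 kcal/mol (how far that range reaches from its median); the two margins come from how far the corrections scatter; the error of the level itself is in neither. Here the rule by the count of molecules leaves -33.0 kcal/mol as it stands, and the calculation gives -31.0 kcal/mol: a gap of 2.0 kcal/mol, outside that rule's margin of 1.8 kcal/mol. With the class's median instead, -33.0 kcal/mol plus 1.8 kcal/mol makes -31.2 kcal/mol, 0.2 kcal/mol away from the computed -31.0 kcal/mol, inside the class's margin of 0.5 kcal/mol; on this step the class's rule is the closer of the two.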